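`O=c1o[cH:6][cH:8][cH:3][c:1]1F.C[Si](C)(C)[C:2]#[CH:7]`

Bonds to make: C1-C2 and C6-C7, with nothing broken outright, in `O=c1o[cH:6][cH:8][cH:3][c:1]1F.C[Si](C)(C)[C:2]#[CH:7]>>C[Si](C)(C)[C:2]1=[CH:7][C@H:6]2OC(=O)[C@:1]1(F)[CH:3]=[CH:8]2`. As drawn, from left to right, this step is a Diels-Alder reaction of a 2-pyrone with an alkyne.

The pyrone `O=c1o[cH:6][cH:8][cH:3][c:1]1F` is a six-membered ring: the ring oxygen, the lactone carbonyl carbon next to it, then C1, C3, C8 and C6 running round back to the oxygen. Drawn with alternating bonds, C1-C3 and C8-C6 are the double bonds, and C3-C8 is the single bond between them. C1 carries the fluorine and is bonded to the carbonyl carbon. C6 carries a hydrogen and is bonded to the ring oxygen. C3 and C8 each carry a hydrogen. The partner `[CH:7]#[C:2][Si](C)(C)C` is a terminal alkyne: C2 carries the trimethylsilyl group, C7 carries a hydrogen, and C2-C7 is the triple bond.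

The pairing as drawn joins the silicon-bearing carbon C2 to the fluorine-bearing carbon C1, and the hydrogen end C7 to C6, the carbon next to the ring oxygen. C1-C3 drops to a single bond, C8-C6 drops to a single bond, and C3-C8 rises to a double bond. C2-C7 ends up as a double bond.

What is new in the product `C[Si](C)(C)[C:2]1=[CH:7][C@@H:6]2[CH:8]=[CH:3][C@@:1]1(F)C(=O)O2` is the six-carbon ring C1, C2, C7, C6, C8, C3, with the lactone bridge of carbonyl carbon and ring oxygen spanning C1 and C6. C1 now bears fluorine, the carbonyl carbon, C2 and C3; C6 bears hydrogen, the ring oxygen, C7 and C8.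

Electronic energies in the gas phase, barriers from the separated molecules; both levels on geometries from B3LYP-D3(BJ)/def2-SVP. +6.6 kcal/mol: by so much this step's barrier moves from B3LYP-D3(BJ)/def2-SVP, 12.7 kcal/mol, to ωB97M-V/def2-TZVP, 19.3 kcal/mol. The 77 steps of its class computed alike show +4.7 kcal/mol in the median for that change, eight of ten between +4.0 kcal/mol and +8.1 kcal/mol: this step lies inside that span. In eight of ten or more of these steps the class's median, added to the barrier at B3LYP-D3(BJ)/def2-SVP, gave the barrier at ωB97M-V/def2-TZVP to within 3.4 kcal/mol: on a next step of the class computed alike allow for that much. This step's own sum, 17.4 kcal/mol, misses its barrier at ωB97M-V/def2-TZVP by 1.9 kcal/mol: within the allowance; taken as it is, the barrier at B3LYP-D3(BJ)/def2-SVP misses that at ωB97M-V/def2-TZVP by 6.6 kcal/mol; this step is one of the 77 steps counted.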